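`CCC(C)(C)[C:1]1([Cl:6])[N:3]=[N:8]1>>CCC(C)(C)[C:1][Cl:6].[N:3]#[N:8]`

`CN(C)C(=O)C(C)(C)[C:1]1([Cl:6])[N:3]=[N:8]1>>CN(C)C(=O)C(C)(C)[C:1][Cl:6].[N:3]#[N:8]`

One class holds both reactions shown: taken from left to right as drawn, either one is a loss of dinitrogen from a diazirine to a carbene.

The two structures differ in one group: an ethyl group in the ethyl member, a dimethylcarbamoyl group in the dimethylcarbamoyl member. That group is bound through a methylene carbon in the ethyl member and through a carbonyl carbon, which also bears an oxygen and a dimethylamino nitrogen, in the dimethylcarbamoyl member. On the left-hand side, each reaction has one molecule, built around a three-membered diazirine ring. Within that ring, C1 is bonded to N3 and to N8, and N3 and N8 are joined by a double bond. Outside the ring, C1 bears Cl6 and a quaternary carbon that carries two methyl groups and the changed group. On the right-hand side, each reaction has two molecules: a carbene, in which C1 has Cl6 and the quaternary carbon as its two neighbours, and dinitrogen, made of N3 and N8. In both members, C1-N3 and C1-N8 are gone. N3-N8 rises to a triple bond. On each side the changed group is bound to the quaternary carbon, so one carbon atom stands between it and C1.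

One definition serves both members: right-hand side less left-hand side, taken between the separate, relaxed molecules of the two sides; lower means more negative or less positive, and a lower member is named only where the two differ by more than 1.0 kcal/mol; the four reaction energies are electronic energies, computed for the gas phase; reactants and products keep the structures optimised at B3LYP-D3(BJ)/def2-SVP, at whichever level their energy is computed.

For the reaction energy at B3LYP/def2-SVP the calculation returns 12.5 kcal/mol for the ethyl member and 7.2 kcal/mol for the dimethylcarbamoyl member; the two differ by 5.3 kcal/mol, with the dimethylcarbamoyl member the lower.

Taken at B3LYP-D3(BJ)/def2-SVP, the reaction energy is 17.0 kcal/mol in the ethyl member's case and 11.5 kcal/mol in the dimethylcarbamoyl member's; the difference comes to 5.5 kcal/mol, and the lower value belongs to the dimethylcarbamoyl member.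

The difference, the dimethylcarbamoyl member's reaction energy less the ethyl member's, is what a formal exchange would cost or give: the dimethylcarbamoyl member's reaction forwards together with the ethyl member's backwards.

The shifts from B3LYP/def2-SVP to B3LYP-D3(BJ)/def2-SVP are +4.5 kcal/mol (the ethyl member) and +4.3 kcal/mol (the dimethylcarbamoyl member); the difference was -5.3 kcal/mol and becomes -5.5 kcal/mol: a change of 0.2 kcal/mol.

From 78 reactions of this class 102 pairs were formed and counted: this change of level shifts a reaction energy by 2.9 kcal/mol and the difference within a pair by 0.4 kcal/mol, median sizes; in eight pairs out of ten the difference changes by at most 1.3 kcal/mol; a lower member can be named at B3LYP/def2-SVP in 71 pairs: at B3LYP-D3(BJ)/def2-SVP the same member is lower in 55, the other in 1, and the call is too close in 15; that count includes this pair.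

For one more pair from the class, the difference at B3LYP-D3(BJ)/def2-SVP can be put equal to the one at B3LYP/def2-SVP, a rule that is off by 1.3 kcal/mol or less eight times out of ten; in 55 of the 71 ranked pairs the lower member stays the same; one reaction energy alone shifts by 2.9 kcal/mol in the median, at least double the 0.4 kcal/mol of a difference; agreement between the two settings is counted; the accuracy of either level is a separate matter.

The rule, applied to this pair, misses by 0.2 kcal/mol, within the 1.3 kcal/mol allowed; the dimethylcarbamoyl member stays the lower member, at B3LYP/def2-SVP and at B3LYP-D3(BJ)/def2-SVP.

How often such an estimate holds was counted on some computed cases of the class; for further cases it may hold less often.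

On the same geometries the more reliable ωB97M-V/def2-TZVP gives reaction energies of +10.7 kcal/mol for the ethyl member and +6.2 kcal/mol for the dimethylcarbamoyl member.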